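The six-membered ring of `C[Si](C)(C)C[C:9]1=[CH:6][C@H:2](C)[N:8]=[N:5][CH2:4]1` holds two nitrogen atoms, N5 and N8, joined to each other by a double bond, and four carbon atoms. On one side of the nitrogen pair, N8 is attached to C2, a stereocentre that carries a methyl group and one hydrogen. On the other side, N5 is attached to C4, a ring methylene with two hydrogens and no other substituent. C2 and C4 are linked through the remaining ring atoms C6 and C9, which share the ring's carbon-carbon double bond. C6 carries one hydrogen; C9 carries the trimethylsilylmethyl group, whose methylene stands between C9 and the silicon atom, and the silicon bears three methyl groups. The step as drawn is `C[Si](C)(C)C[C:9]1=[CH:6][C@H:2](C)[N:8]=[N:5][CH2:4]1>>C[Si](C)(C)C[C:9](/[CH:6]=[CH:2]/C)=[CH2:4].[N:5]#[N:8]`. As drawn, from left to right, this step is a retro-Diels-Alder loss of dinitrogen from a 3,6-dihydropyridazine to a diene.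

Two bonds break, C2-N8 and C4-N5. Each links the nitrogen pair to a ring carbon, so the ring opens at two places and N5 and N8 leave as one molecule, `[N:5]#[N:8]`, in which N5-N8 rises to a triple bond. In the same step, C6-C9 drops to a single bond, while C2-C6 and C9-C4 each rise to a double bond. The four carbons C2, C6, C9 and C4 remain connected as an open chain in the diene `[CH2:4]=[C:9](/[CH:6]=[CH:2]/C)C[Si](C)(C)C`. Its new double bond C2-C6 is drawn trans, and C2, now bearing the methyl group and one hydrogen, is no longer a stereocentre. At the other end of the chain, C4 is a terminal methylene with two hydrogens. The trimethylsilylmethyl group remains on C9.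

B3LYP-D3(BJ)/def2-SVP, gas phase, for energies, geometries and harmonic frequencies alike; in this class one molecule passes through the saddle point, and both barriers count from the reactant at its lowest located minimum. The energy that vibrations keep at absolute zero, the zero-point energy, differs between starting point and saddle point: that difference is added. In electronic energy 9.4 kcal/mol, with zero-point energy 7.6 kcal/mol: this reaction's correction comes to -1.8 kcal/mol. Over 337 counted reactions of the class: a median of -1.8 kcal/mol, -2.0 kcal/mol to -1.6 kcal/mol for four in five. Among these reactions a correction of -1.8 kcal/mol brought the electronic barrier to the one with zero-point energy, within a margin of 0.2 kcal/mol, in at least four cases in five. Here: 7.6 kcal/mol with the median correction, 7.6 kcal/mol by the calculation: 0.0 kcal/mol apart, inside the margin.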